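Which bonds have to be made and broken in `CC[C:9](=[CH2:3])[CH:5]=[O:2].C1C[CH:6]=[CH:8]O1>>CC[C:9]1=[CH:5][O:2][C@H:8]2OCC[C@H:6]2[CH2:3]1`? Two bonds form, C3-C6 and O2-C8, and no pair of atoms joined in the reactants comes apart. Four bonds between those atoms change their order as drawn. C9-C5 rises to a double bond, while C3-C9, C5-O2 and C6-C8 each drop to a single bond.

Where do these atoms stand in the two partners? The first partner is `CC[C:9](=[CH2:3])[CH:5]=[O:2]`. Its chain runs from C3, a methylene end doubly bonded to C9, through C9, which bears the ethyl group, to C5, the aldehyde carbon, doubly bonded to O2. The second partner is `C1C[CH:6]=[CH:8]O1`, a five-membered ring with one oxygen. Its double bond joins C6 and C8. C8 is bonded to the ring oxygen, and C6 is bonded to a ring methylene.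

What do the new bonds build? The product is `CC[C:9]1=[CH:5][O:2][C@H:8]2OCC[C@H:6]2[CH2:3]1`. O2, C5, C9, C3, C6 and C8 make up a six-membered ring, and this ring shares C6 and C8 with the five-membered ring of the second partner. The double bond of the new ring lies between C9 and C5, and the ethyl group stays on C9. C8 now carries two oxygens, O2 and the oxygen of the five-membered ring.

What does the saddle point look like? At the transition state the reacting atoms form a ring of six atoms, and its shape is endo. C3-C6 and O2-C8 form in the same step.

How high is the barrier of this step?

No structure was relaxed in a solvent: each number there rests on single points at the gas-phase geometries and is set against the gas phase; energies are electronic, at B3LYP-D3(BJ)/def2-SVP, the barrier counted from the complex of the two partners; 0.5 kcal/mol or less counts as about the same.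

For this step the calculation finds a barrier of 17.7 kcal/mol in the gas phase.

With the conductor-like model, acetonitrile lowers the barrier by 1.7 kcal/mol; toluene lowers it by 0.9 kcal/mol.

With SMD, acetonitrile lowers the barrier by 1.4 kcal/mol; toluene lowers it by 0.4 kcal/mol: the second counts as about the same as in the gas phase.

The conductor-like model and SMD lie within 0.5 kcal/mol of each other in the barrier, for each solvent.

By charge is meant the IAO charge.

The labelled atoms are, as drawn, C3, C9, C5 and O2 of the first partner and C6 and C8 of the second; C3-C6 and O2-C8 form at them, C9-C5 rises to a double bond, and C3-C9, C5-O2 and C6-C8 each drop to a single bond.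

Signs aside, the labelled atoms bear about as much charge at the transition state as at the reactant end of the path.

Take 100 steps computed alike whose labelled atoms bear about as much charge, signs aside, at the transition state: acetonitrile in the conductor-like model lowers the barrier in 51 of them, leaves it about the same in 33 and raises it in 16; this step is among the 51 with the lower barrier; in SMD acetonitrile lowers this step's barrier.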